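Two rearrangements, one changed group. The isopropoxy member is drawn `CC(C)O/[CH:1]=[CH:9]\[CH2:8][O:4][C:3]#[N:2]>>CC(C)O[C@@H:1]([CH:9]=[CH2:8])[N:2]=[C:3]=[O:4]`, the phenyl member `c1ccc(/[CH:1]=[CH:9]\[CH2:8][O:4][C:3]#[N:2])cc1>>c1ccc([C@H:1]([N:2]=[C:3]=[O:4])[CH:9]=[CH2:8])cc1`. Same skeleton in both: C8 carries O4, and O4 is joined to C3, the carbon of a cyano group with N2 at its end. C8 is also joined to C9, and C9 is double-bonded to C1. The varied group stands on C1 itself, an atom that gains a bond: an isopropoxy group through its oxygen in one member, a phenyl ring through a ring carbon in the other. Nothing else differs.

As drawn, N2-C1 forms and O4-C8 breaks. C9-C1 drops to a single bond and N2-C3 to a double bond, while C8-C9 and C3-O4 each rise to a double bond. At the transition state the reacting atoms form a ring of six atoms.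

What should the swap of groups on C1 do? The forecaster pictured the allyl part with partial positive character at the transition state and the cyanate part with partial negative character. It reasoned that an oxygen lone pair on C1 would stabilize positive charge there by direct conjugation. A phenyl ring should also help through delocalization, but the forecaster judged that effect weaker than the oxygen's. The forecaster expected the isopropoxy member to have the lower barrier, and it guessed a figure for the gap.

Unless something else is named, barriers are counted from the reactant at its lowest located minimum and given in electronic energy, in the gas phase, at ωB97M-V/def2-TZVP//B3LYP-D3(BJ)/def2-SVP. The blind forecast that the isopropoxy member would have the lower barrier holds: the barrier in electronic energy above the reactant at its lowest located minimum at ωB97M-V/def2-TZVP//B3LYP-D3(BJ)/def2-SVP in the gas phase for the phenyl member, 19.2 kcal/mol, is higher than that for the isopropoxy member, 13.1 kcal/mol. On the size of the gap, the blind forecast of 3.0 kcal/mol for the gap by which the isopropoxy member would lie below the other, both barriers taken in electronic energy above the reactant at its lowest located minimum at ωB97M-V/def2-TZVP//B3LYP-D3(BJ)/def2-SVP in the gas phase, came out 3.1 kcal/mol too small. As a single figure, the barrier in electronic energy above the reactant at its lowest located minimum at ωB97M-V/def2-TZVP//B3LYP-D3(BJ)/def2-SVP in the gas phase of the phenyl member lies 6.1 kcal/mol above that of the isopropoxy member.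

Now the transition states, one bond at a time. The varied group stands on C1. The next bond to ask about is N2-C1, the new bond at that carbon. N2-C1 at the transition state of the isopropoxy member, 2.71 Å, is longer than that bond at the transition state of the phenyl member, 2.57 Å. Then O4-C8, the bond that breaks. The optimised structures show 2.71 Å for N2-C1 and 2.04 Å for O4-C8 at the transition state of the isopropoxy member, and 2.57 Å for N2-C1 and 2.05 Å for O4-C8 at the transition state of the phenyl member.

The bond orders are of Wiberg's kind, in the IAO basis, at B3LYP-D3(BJ)/def2-SVP. How far has each bond come in the two members? The two members are about the same in the O4-C8 distance, the share of its change in bond order that N2-C1 has made and the share of its change in bond order that O4-C8 has made, all at the transition state. Within each member, at the transition state of the isopropoxy member, O4-C8 is further along than N2-C1, and at the transition state of the phenyl member, N2-C1 is less advanced than O4-C8. Along the path, the transition state is early in both members.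

For the end of the step, the reaction energy in electronic energy between the reactant and the product, each at its lowest located minimum at ωB97M-V/def2-TZVP//B3LYP-D3(BJ)/def2-SVP in the gas phase for the phenyl member, -25.2 kcal/mol, is lower than that for the isopropoxy member, -23.0 kcal/mol. For comparison, the barrier in electronic energy above the reactant at its lowest located minimum at B3LYP-D3(BJ)/def2-SVP in the gas phase for the phenyl member, 14.5 kcal/mol, is higher than that for the isopropoxy member, 9.3 kcal/mol.

Does the N2-C1 distance at the transition state go along with the barrier here?

In this pair the lower barrier in electronic energy above the reactant at its lowest located minimum at ωB97M-V/def2-TZVP//B3LYP-D3(BJ)/def2-SVP in the gas phase goes with the longer N2-C1 distance at the transition state.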